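For `CN(C)C(=O)C1=[CH:7][C@@H:9]2[N:8]=[N:1][C@@:6]1(C)[N:4]=[N:2]2>>CN(C)C(=O)c1[c:6](C)[n:1][n:8][cH:9][cH:7]1.[N:2]#[N:4]`, the bonds to be broken are C6-N4 and N2-C9, and every pair of atoms bonded in the products is already bonded in the reactant. As drawn, from left to right, this step is a retro-Diels-Alder loss of dinitrogen from the bicyclic adduct of an azine and an alkyne. The reactant is a cage with two bridgehead carbons, C6 and C9, linked by three bridges of two atoms each. One bridge is N4 and N2, double-bonded to each other; the second is N1 and N8, also double-bonded; the third is C7, double-bonded to a carbon that carries the dimethylamide group. C6 bears a methyl group and C9 bears a hydrogen. When C6-N4 and N2-C9 break, N2 and N4 leave as dinitrogen, and N4-N2 becomes a triple bond. New in the other product is a six-membered pyridazine ring, in which C6-N1, C9-N8 and C9-C7 gain double-bond character. In that ring C6 has three neighbours, N1, the methyl carbon and the amide-bearing carbon, and C9 has N8, C7 and its hydrogen. Electronic energies in the gas phase, barriers from the reactant at its lowest located minimum; both levels on geometries from B3LYP-D3(BJ)/def2-SVP. This step's barrier is 1.3 kcal/mol at B3LYP-D3(BJ)/def2-SVP and 0.9 kcal/mol at B3LYP-D3(BJ)/def2-TZVP: it moves by -0.4 kcal/mol. Of its class 54 steps are computed alike: for them that move has a median of -0.5 kcal/mol, and eight of ten lie between -0.6 kcal/mol and -0.4 kcal/mol: this step lies at the upper edge of that span. Take what B3LYP-D3(BJ)/def2-SVP gives for the barrier of a next step computed alike, add the class's median, and the result estimates the B3LYP-D3(BJ)/def2-TZVP barrier within an allowance of 0.1 kcal/mol: of the steps counted, eight of ten or more bear that out. Before anything is added, this step's two barriers stand 0.4 kcal/mol apart; after the median is added the sum, 0.8 kcal/mol, stands 0.1 kcal/mol away, within the allowance. This step belongs to the 54 steps counted.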